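The ring in which the bonds change belongs to the step `C[C:3](C)([C:9]#[CH:5])[O:2][CH:4]=[CH2:8]>>C[C:3](C)=[C:9]=[CH:5][CH2:8][CH:4]=[O:2]`, and at the saddle point it holds six atoms: C8, C4, O2, C3, C9 and C5.

Read along the chain in the reactant. C8 is a methylene end, double-bonded to C4. C4 is bonded to O2, and O2 to C3, which carries two methyl groups. C3 is bonded to C9, and C9 is triple-bonded to the terminal carbon C5. Between the two ends of this chain a new bond, C8-C5, forms, and O2-C3 breaks. C4-O2 rises to a double bond, C8-C4 drops to a single bond, and C3-C9 rises to a double bond. C9-C5, triple in the reactant, is double in the product.

As drawn, from left to right, this step is a propargyl Claisen-type [3,3]-sigmatropic rearrangement to an allene.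

Where does the geometry of this step come from? The saddle point and the minima on both sides were optimised at B3LYP-D3(BJ)/def2-SVP, and each other level here is a single point on those geometries. The setting, unless another is named: electronic energy, B3LYP-D3(BJ)/def2-SVP, the gas phase, with a barrier measured from the reactant at its lowest located minimum.

What does each other level do to the barrier of this one saddle point? Take the levels by their names, one functional after another and, within one functional, one basis set after another. To begin with, going from B3LYP-D3(BJ)/def2-SVP to B3LYP/def2-SVP//B3LYP-D3(BJ)/def2-SVP, in electronic energy in the gas phase, raises the barrier, counted from the reactant at its lowest located minimum, by 1.9 kcal/mol. Then, going from B3LYP-D3(BJ)/def2-SVP to M06-2X/6-31G(d)//B3LYP-D3(BJ)/def2-SVP, in electronic energy in the gas phase, raises the barrier, counted from the reactant at its lowest located minimum, by 6.4 kcal/mol. The three remaining levels share one functional and differ in basis set. For the first of them, going from B3LYP-D3(BJ)/def2-SVP to ωB97X-D/def2-SVP//B3LYP-D3(BJ)/def2-SVP, in electronic energy in the gas phase, raises the barrier, counted from the reactant at its lowest located minimum, by 6.4 kcal/mol. For the second, going from B3LYP-D3(BJ)/def2-SVP to ωB97X-D/def2-TZVP//B3LYP-D3(BJ)/def2-SVP, in electronic energy in the gas phase, raises the barrier, counted from the reactant at its lowest located minimum, by 6.0 kcal/mol. For the third, going from B3LYP-D3(BJ)/def2-SVP to ωB97X-D/6-311+G(d,p)//B3LYP-D3(BJ)/def2-SVP, in electronic energy in the gas phase, raises the barrier, counted from the reactant at its lowest located minimum, by 5.4 kcal/mol.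

How high is the barrier itself at each level? The optimised structures start the row with a barrier of 23.7 kcal/mol in electronic energy above the reactant at its lowest located minimum at B3LYP-D3(BJ)/def2-SVP in the gas phase. Next in the same order stands a barrier of 25.6 kcal/mol in electronic energy above the reactant at its lowest located minimum at B3LYP/def2-SVP//B3LYP-D3(BJ)/def2-SVP in the gas phase. Then comes a barrier of 30.1 kcal/mol in electronic energy above the reactant at its lowest located minimum at M06-2X/6-31G(d)//B3LYP-D3(BJ)/def2-SVP in the gas phase. The first of the three levels with a shared functional has a barrier of 30.1 kcal/mol in electronic energy above the reactant at its lowest located minimum at ωB97X-D/def2-SVP//B3LYP-D3(BJ)/def2-SVP in the gas phase. The second has a barrier of 29.7 kcal/mol in electronic energy above the reactant at its lowest located minimum at ωB97X-D/def2-TZVP//B3LYP-D3(BJ)/def2-SVP in the gas phase. The third has a barrier of 29.1 kcal/mol in electronic energy above the reactant at its lowest located minimum at ωB97X-D/6-311+G(d,p)//B3LYP-D3(BJ)/def2-SVP in the gas phase.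

What energy separates the two minima on either side of the saddle point? The row opens with a -24.9 kcal/mol reaction energy in electronic energy between the reactant and the product, each at its lowest located minimum at B3LYP-D3(BJ)/def2-SVP in the gas phase. Next stands a -26.2 kcal/mol reaction energy in electronic energy between the reactant and the product, each at its lowest located minimum at B3LYP/def2-SVP//B3LYP-D3(BJ)/def2-SVP in the gas phase. Then comes a -21.0 kcal/mol reaction energy in electronic energy between the reactant and the product, each at its lowest located minimum at M06-2X/6-31G(d)//B3LYP-D3(BJ)/def2-SVP in the gas phase. The first of the three levels with a shared functional has a -25.3 kcal/mol reaction energy in electronic energy between the reactant and the product, each at its lowest located minimum at ωB97X-D/def2-SVP//B3LYP-D3(BJ)/def2-SVP in the gas phase. The second has a -23.9 kcal/mol reaction energy in electronic energy between the reactant and the product, each at its lowest located minimum at ωB97X-D/def2-TZVP//B3LYP-D3(BJ)/def2-SVP in the gas phase. The third has a -24.1 kcal/mol reaction energy in electronic energy between the reactant and the product, each at its lowest located minimum at ωB97X-D/6-311+G(d,p)//B3LYP-D3(BJ)/def2-SVP in the gas phase.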